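A: On this drawing, `C[C:2](=O)[O:5]/[CH:6]=[CH:7]\[C:4](c1ccccn1)=[O:9]>>C[C:2](=O)[O:9]/[C:4](c1ccccn1)=[CH:7]\[CH:6]=[O:5]`, the forecaster thought of an acetyl group passing from one oxygen to the other across a bridge of three carbons.

B: Read the drawing for me, atom by atom, before we go on.

A: On the left, the acetyl carbon C2 is bonded to O5, and O5 sits on C6. C6 is double-bonded to C7, and C7 is joined to C4. C4 carries the pyridine ring and the ketone oxygen O9. On the right, C2 is bonded to O9, and O5 is an aldehyde oxygen on C6. So O9-C2 forms and O5-C2 breaks. C6-O5 and C4-C7 each rise to a double bond, while O9-C4 and C7-C6 each drop to a single bond.

B: As drawn, from left to right, this step is a 1,5-shift of an acyl group between the two oxygens of an enol ester of a 1,3-dicarbonyl compound. How did the forecaster approach the barrier?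

A: The forecaster reasoned that C2 would carry partial acylium character while in flight. It expected the lone pairs on the two oxygens to stabilise that loose carbon. It reasoned too that O9 would be a good nucleophile toward C2. The forecaster inferred a figure for the barrier from that.

B: And the two partial bonds at C2?

A: The forecaster pictured O5-C2 and O9-C2 as long and partial at the transition state. It expected O5-C2 to be a little shorter than O9-C2.

B: Where on the path did it place the transition state?

A: The forecaster reasoned that the pyridyl ring on C4 would conjugate with the ketone in the reactant and with the new enol ester double bond in the product. It expected the two ends of the path to lie close in energy, with the product slightly uphill. The forecaster concluded that the transition state would be central.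

B: Now to the climb itself. How high is it?

A: The convention comes ahead of the figure: the level is ωB97M-V/def2-TZVP//B3LYP-D3(BJ)/def2-SVP in the gas phase and the energies are given in free energy (low modes after Grimme, 1 M), unless something else is named; a barrier is counted from the minimum at the reactant end of the path. For this step the calculation gives a barrier of 15.8 kcal/mol in free energy (low modes after Grimme, 1 M) above the minimum at the reactant end of the path at ωB97M-V/def2-TZVP//B3LYP-D3(BJ)/def2-SVP in the gas phase. The blind forecast of 29.0 kcal/mol for the barrier in free energy (low modes after Grimme, 1 M) above the minimum at the reactant end of the path at ωB97M-V/def2-TZVP//B3LYP-D3(BJ)/def2-SVP in the gas phase lies 13.2 kcal/mol over the calculated value.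

B: Is there an intermediate on the way across?

A: The path runs in one stage.

B: Take the bond that breaks. Where does it begin, and what does the saddle point look like?

A: The path opens with O5-C2 at 1.39 Å at the reactant end of the path. The optimised saddle point has O5-C2 at 1.77 Å at the transition state. For this breaking bond, the forecast of 1.93 Å for O5-C2 is 0.16 Å longer than the calculated value.

B: And the bond that forms?

A: The same structure has O9-C2 at 1.76 Å. The forecast of 2.00 Å for O9-C2 is 0.24 Å longer than the calculated value. The path closes with O9-C2 at 1.39 Å at the product end of the path.

B: What happens to the charges on the three atoms of the exchange?

A: A word on the scheme: the bond orders are of Wiberg's kind, in the IAO basis and the charges are IAO charges, at B3LYP-D3(BJ)/def2-SVP. The calculation places -0.44 e on O9 at the reactant end of the path and -0.40 e on O9 at the transition state. The other oxygen carries -0.32 e on O5 at the reactant end of the path and -0.38 e on O5 at the transition state. At the acetyl carbon the values are 0.54 e on C2 at the reactant end of the path and 0.55 e on C2 at the transition state.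

B: What about the four bonds of the bridge and its two oxygens?

A: The saddle point has C4-C7 with a bond order of 1.34 and C6-O5 with a bond order of 1.44. Beside these stand O9-C4 with a bond order of 1.38 and C7-C6 with a bond order of 1.38.

B: And the two bonds at the acetyl carbon, in the same terms?

A: The computed structure has O9-C2 with a bond order of 0.46 and O5-C2 with a bond order of 0.45. O9-C2 stands at 47% of its change in bond order, and O5-C2 stands at 54% of its change in bond order. On average the two forming and breaking bonds stand at 50% of their change in bond order, with a synchronicity of 0.94 at the transition state.

B: Where, then, does that place the saddle point on the path?

A: The blind forecast that the transition state would be central holds: the transition state is central.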